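`C/[N:6]=[CH:1]/C.C[C:5](=O)[NH2:8]`

In the imine, C1 carries a methyl group and a hydrogen, and N6 carries a methyl group. In the amide, C5 carries a methyl group and the carbonyl oxygen, and N8 carries two hydrogens.

The reaction as drawn is `C/[N:6]=[CH:1]/C.C[C:5](=O)[NH2:8]>>C[N:6]([C:5](C)=O)[CH:1](C)[NH2:8]`. The two new bonds are C1-N8 and N6-C5. C5-N8 breaks, and C1-N6 drops to a single bond. At the transition state N6, C1, N8 and C5 make up a ring of four atoms.

The forecaster reasoned that N6 would be the best donor present and mistook C5 for the only strongly electrophilic carbon, though an amide carbonyl carbon is in fact a weak electrophile. From that premise one would expect N6 to attack C5 in a first phase, with the carbonyl carbon turning tetrahedral. C1 should then be as electrophilic as an iminium carbon. N8 should then swing onto C1 while still bound to C5. The C5-N8 bond should give way only at the very end. The forecaster concluded that C1-N8 would change before C5-N8, along a path of two stages. The forecaster concluded that the transition state would be late because the main rearrangement would come after the tetrahedral stage. The forecaster reasoned that the barrier would have to pay for a four-membered saddle, for separated charge and for a weak amide nitrogen acting as a nucleophile.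

Two conventions come first. Barriers are counted from the complex of the two partners; unless something else is named they are given in electronic energy, in the gas phase, at B3LYP-D3(BJ)/def2-SVP, and by bond order is meant the Wiberg bond order in the IAO basis, by charge the IAO charge.

What do the bonds at N8 and C5 look like partway along? At 25% of the stretch of the path in which the bonds change the electronic energy at B3LYP-D3(BJ)/def2-SVP in the gas phase is 52.3 kcal/mol above the complex of the two partners, with C1-N8 at 1.94 Å (bond order 0.32), N6-C5 at 2.15 Å (0.19), C5-N8 at 1.53 Å (0.86). The forecast that N6 would attack C5 first does not hold: here C1-N8 is further along than N6-C5.

Where in this stretch does the transition state lie? The transition state comes at 34% of the stretch of the path in which the bonds change. The blind forecast that the transition state would be late does not hold: judged by how far the bond changes have come, the transition state is central.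

How high is that transition state? The calculation gives a barrier of 56.9 kcal/mol in electronic energy above the complex of the two partners at B3LYP-D3(BJ)/def2-SVP in the gas phase. Beside it stands a barrier of 57.5 kcal/mol in electronic energy above the complex of the two partners at ωB97M-V/def2-TZVP//B3LYP-D3(BJ)/def2-SVP in the gas phase. The blind forecast of 35.0 kcal/mol for the barrier in electronic energy above the complex of the two partners at B3LYP-D3(BJ)/def2-SVP in the gas phase lies 21.9 kcal/mol under the calculated value.

Do the bonds change together or one after the other? Along the path C5-N8 and N6-C5 change together. As for the sequence, the blind forecast that C1-N8 would change before C5-N8 along the path has the numbers leaning for it: they put C1-N8 ahead, though not by enough on every measure for a firm call. On the shape of the path, the forecast that the path would run in two stages does not hold: along the path the bonds change in one stage.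

What has become of C5-N8 further along? At 74% of the stretch of the path in which the bonds change the electronic energy at B3LYP-D3(BJ)/def2-SVP in the gas phase is 26.4 kcal/mol above the complex of the two partners, with C1-N8 at 1.48 Å (bond order 0.97), N6-C5 at 1.54 Å (0.90), C5-N8 at 2.06 Å (0.19). At 74% of that stretch the path is not yet at its end: the energy there lies 32.8 kcal/mol above the minimum at the product end of the path. The step has a reaction energy of -6.4 kcal/mol in electronic energy between the minima at the two ends of the path at B3LYP-D3(BJ)/def2-SVP in the gas phase.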